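Two paths leave from the same starting structure, class, and they part in what they do to the ring. Draw `[CH3:9][CH:5]1[NH:8][C:10]1=[O:7]` on your pad: a three-membered ring of C5, N8 and C10, where C10 carries the carbonyl oxygen, C5 carries a methyl group and N8 carries one hydrogen.

What differs is what leaves. On path 1, written `C[CH:5]1[C:10](=[O:7])[NH:8]1>>[O+:7]#[C-:10].[H]/[N:8]=[CH:5]\C`, C10 goes away with its oxygen. Two ring bonds break, C5-C10 and N8-C10, and no new bond forms. C5-N8 rises to a double bond, and C10-O7 rises to a triple bond. You end with carbon monoxide, `[C-]#[O+]`, and the imine `[H]/N=C\C`.

On path 2, written `O=[C:10]1[NH:8][CH:5]1[CH3:9]>>O=[C:10]=[N:8][CH:5]=[CH2:9].[H][H]`, C10 stays on N8 and keeps its oxygen. C5-C10 breaks and the ring opens. Two hydrogens leave: H9 from the methyl carbon C9, and H8 from N8. Three bonds break here, C5-C10, C9-H9 and N8-H8, and one forms, H8-H9. C5-C9 rises to a double bond, and N8-C10 rises to a double bond. What you get is `C=CN=C=O` and `[H][H]`.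

What is open? How far has each path come at its transition state? How high is each barrier? And what happens to the charge on C5, the carbon that both paths detach from C10?

One convention for what comes next: charges are IAO charges and bond orders are Wiberg bond orders in the IAO basis, at B3LYP-D3(BJ)/def2-SVP.

Take path 1. Two bonds are breaking here: how far have they got at the saddle point? The two breaking bonds have made 25% of their change in bond order on average at the transition state of path 1. The transition state of path 1 is early. And which of the two has moved on? At the transition state of path 1, N8-C10 is further along than C5-C10.

Now path 2. At its transition state the reacting atoms form a ring of six atoms: H9, C9, C5, C10, N8 and H8. How far have the bonds in that ring come? The four forming and breaking bonds have made 51% of their change in bond order on average at the transition state of path 2. The transition state of path 2 is central. What is the order among them? Start from the ring bond of the starting structure: at the transition state of path 2, C5-C10 is further along than N8-H8. Among the bonds to hydrogen, at the transition state of path 2, C9-H9 is less advanced than N8-H8, and at the transition state of path 2, N8-H8 is further along than H8-H9.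

Now for the energies, with one note on how they are counted: energies are given in electronic energy at ωB97M-V/def2-TZVP//B3LYP-D3(BJ)/def2-SVP in the gas phase, unless something else is named, and a barrier is counted from the minimum at the reactant end of the path. Begin with where the paths end. The reaction energy in electronic energy between the minima at the two ends of the path at ωB97M-V/def2-TZVP//B3LYP-D3(BJ)/def2-SVP in the gas phase on path 2, 3.3 kcal/mol, is higher than that on path 1, -13.8 kcal/mol. And how high are the passes on the way there? Going from path 1 to path 2 raises the barrier in electronic energy above the minimum at the reactant end of the path at ωB97M-V/def2-TZVP//B3LYP-D3(BJ)/def2-SVP in the gas phase by 39.0 kcal/mol, from 37.1 kcal/mol to 76.1 kcal/mol. On these barriers, path 1 is favoured over path 2, of the paths computed.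

Two further barriers belong beside these, each with its level named. The calculation also has a barrier on path 1 of 38.0 kcal/mol in electronic energy above the minimum at the reactant end of the path at B3LYP-D3(BJ)/def2-SVP in the gas phase. Next to it stands a barrier on path 2 of 67.8 kcal/mol in electronic energy above the minimum at the reactant end of the path at B3LYP-D3(BJ)/def2-SVP in the gas phase.

What sets the two transition states apart? Begin with how evenly the bonds change. The synchronicity at the transition state of path 2, 0.77, is larger than that at the transition state of path 1, -0.09.

Then go through the charges, atom by atom. On the ring atoms C10 and N8, the calculation places 0.37 e on C10 at the transition state of path 1 and -0.58 e on N8. The other path carries 0.52 e on C10 at the transition state of path 2 and -0.22 e on N8. Now look back at the bond that both paths share: C5-C10 breaks on each of them. At its carbon end, the charge on C5 at the transition state of path 1, 0.04 e, is more positive than that at the transition state of path 2, -0.17 e.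

Does the barrier go along with the charge on C5 at the transition state?

In this pair the lower barrier in electronic energy above the minimum at the reactant end of the path at ωB97M-V/def2-TZVP//B3LYP-D3(BJ)/def2-SVP in the gas phase goes with the more positive charge on C5 at the transition state.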